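`C[C@H]1C[C@H:4]1[CH2:2][CH:3]=O`

The reacting atoms lie between a small ring and an aldehyde group. C4 belongs to a cyclopropane ring and bears H4, C2 is the methylene group attached to C4, and C3 is the aldehyde carbon attached to C2. A methyl group sits on a neighbouring ring carbon and stands outside the bonds that change. The step as drawn is `C[C@H]1C[C@H:4]1[CH2:2][CH:3]=O>>C[C@H]1C[C:4]1=[CH2:2].O=[CH2:3]`. The reactant splits into two molecules: an alkene with its double bond exocyclic to the ring, and formaldehyde, which holds C3 with its oxygen. C3-H4 forms, C4-H4 breaks, C2-C3 breaks, and C4-C2 rises to a double bond. H4 thus moves from C4 to C3, and the reacting atoms form a ring of four atoms at the transition state.

From the structures, the forecaster reasoned that a four-centre shift of hydrogen would be orbitally awkward. It expected severe bending at the migrating hydrogen, so the barrier should be very high. The forecaster judged that the step would be strongly uphill. It concluded that the transition state should lie late, with C2-C3 greatly stretched and the new carbon-hydrogen bond largely made. The forecaster expected the light H4 to begin leaving C4 while C2-C3 would still be partly intact. It reasoned that C2-C3 would become committed only once C4 had started to acquire double-bond character. C4-H4 should therefore change before C2-C3. The forecaster expected no intermediate and pictured the path as one continuous stage.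

Now to the path itself, followed from the reactant end towards the product end. Barriers are counted from the minimum at the reactant end of the path; unless something else is named they are given in electronic energy, in the gas phase, at B3LYP-D3(BJ)/def2-SVP. By bond order is meant the Wiberg bond order in the IAO basis. The three bonds to watch are C3-H4, C4-H4 and C2-C3. At 1% of the stretch of the path in which the bonds change the electronic energy at B3LYP-D3(BJ)/def2-SVP in the gas phase is 27.1 kcal/mol above the minimum at the reactant end of the path, with C3-H4 at 1.86 Å (bond order 0.04), C4-H4 at 1.11 Å (0.88), C2-C3 at 1.55 Å (0.95).

The next place to look is the transition state, where the ring of four atoms stands at the top of the climb. Where on the path does it lie? The transition state comes at 54% of the stretch of the path in which the bonds change. The atoms of the ring stand as follows: at 54% of the stretch of the path in which the bonds change the electronic energy at B3LYP-D3(BJ)/def2-SVP in the gas phase is 83.7 kcal/mol above the minimum at the reactant end of the path, with C3-H4 at 1.25 Å (bond order 0.61), C4-H4 at 1.60 Å (0.23), C2-C3 at 1.84 Å (0.57).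

How high is this summit? The calculation assigns it a barrier of 83.7 kcal/mol in electronic energy above the minimum at the reactant end of the path at B3LYP-D3(BJ)/def2-SVP in the gas phase. Beside it stands a barrier of 85.2 kcal/mol in electronic energy above the minimum at the reactant end of the path at ωB97M-V/def2-TZVP//B3LYP-D3(BJ)/def2-SVP in the gas phase. On the height of the summit, the blind forecast of 82.0 kcal/mol for the barrier in electronic energy above the minimum at the reactant end of the path at B3LYP-D3(BJ)/def2-SVP in the gas phase was 1.7 kcal/mol too low, which counts as a hit.

How far has each bond come at the transition state? C3-H4 is further along than C2-C3 at the transition state. At the transition state, C2-C3 is less advanced than C4-H4. The blind forecast that the transition state would be late holds: judged by how far the bond changes have come, the transition state is late.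

Do the bonds change together or one after the other? A useful measure for each bond is the place on the path where its change is at the midpoint. C4-H4 reaches half of its change at 44% of the stretch of the path in which the bonds change, and C3-H4 reaches half of its change at 47% of that stretch. C2-C3 reaches half of its change at 58% of that stretch. Turning to the sequence: the blind forecast that C4-H4 would change before C2-C3 along the path has the numbers leaning in its favour: they put C4-H4 ahead, though not by enough on every measure for a firm call. As for the form of the path as a whole, the forecast that the path would run in one stage holds: along the path the bonds change in one stage.

The last place to look lies beyond the summit, near the close of the stretch of bond change, where the two fragments are still joined by a weak C2-C3 contact. At 95% of the stretch of the path in which the bonds change the electronic energy at B3LYP-D3(BJ)/def2-SVP in the gas phase is 57.0 kcal/mol above the minimum at the reactant end of the path, with C3-H4 at 1.12 Å (bond order 0.89), C4-H4 at 2.17 Å (0.01), C2-C3 at 2.22 Å (0.15). At 95% of that stretch the path is not yet at its end: the energy there lies 20.3 kcal/mol above the minimum at the product end of the path. The step as a whole carries a reaction energy of 36.7 kcal/mol in electronic energy between the minima at the two ends of the path at B3LYP-D3(BJ)/def2-SVP in the gas phase.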